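Let us put on the board what the forecaster could see and what it could not. It saw the drawn structures, the list of bonds that change, and the question; it saw no number. The reactant is `C[N:1](N)[CH:7](O)[CH2:6][CH2:4]C`. C7 bears the hydroxyl group and is bonded to N1 and to C6. N1 bears a methyl group and an amino group. C6 is bonded to C4, and C4 bears a methyl group. The products are `O[CH:7]=[CH2:6]` and `C[N:1](N)[CH2:4]C`. Between these drawings C4-N1 forms, C6-C4 breaks, C7-N1 breaks, and C7-C6 rises to a double bond. The reacting atoms N1, C7, C6 and C4 form a ring of four atoms at the transition state.

Now the reasoning. The forecaster pictured a four-centre exchange among saturated bonds with poor orbital overlap, and it expected a very high barrier from that. The forecaster thought the hydroxyl group on C7 could stabilise positive charge there, so that the bond from C7 to N1 should be largely broken at the transition state. It reasoned that N1 would approach C4 from the front side and displace C6, and that such a displacement at a saturated carbon should be costly. The forecaster argued that C4 would sit between N1 and C6 with the new contact to N1 still long. The forecaster judged the reaction to be endothermic and the breaking bond advanced, and it concluded that the transition state should be late.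

The RGD1 data set reports no path followed from this saddle point at a DFT level; it assigned the saddle point to this reaction with a trained classifier. The saddle point and the energies are the set's: electronic energies at B3LYP-D3/TZVP in the gas phase, each side as the set optimised it, each molecule on its own. Ours, at B3LYP-D3(BJ)/def2-SVP on the set's geometries, are the bond orders (Wiberg, IAO basis) and the IAO charges.

We begin at the ring with the new bond. The optimised saddle point has a C4-N1 distance of 2.09 Å at the transition state. For this contact, the forecast of 2.20 Å for C4-N1 is 0.11 Å longer than the calculated value and counts as a hit. Its bond order comes next: we find a C4-N1 bond order of 0.40.

Next we look at the bond that ties the nitrogen to the carbon with the hydroxyl group. The same geometry shows a C7-N1 distance of 1.53 Å. The forecast of 2.50 Å for C7-N1 is 0.97 Å longer than the calculated value. Beside that length stands a C7-N1 bond order of 0.85.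

The third side of the ring is the carbon-carbon bond that breaks, and there the structure has a C6-C4 distance of 2.56 Å. Setting the two breaking bonds side by side, the bond order of C6-C4 at the transition state, 0.42, is smaller than that of C7-N1, 0.85. The fourth side, the one drawn double in the enol, carries a C7-C6 bond order of 1.10 at the transition state.

How far has each bond come in this one picture? In shares of the change: C6-C4 stands at 58% of its change in bond order, C4-N1 stands at 40% of its change in bond order, and C7-N1 stands at 12% of its change in bond order. Over the ring as a whole, the three forming and breaking bonds have made 37% of their change in bond order on average. On where the saddle point lies between the two sides: the blind forecast that the transition state would be late does not hold: this is an early transition state.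

Now the energies. The two products come out with a reaction energy of 26.4 kcal/mol. For the way back the set has a 70.4 kcal/mol reverse barrier above the separate products. In the forward direction the calculation gives a barrier above the reactant that comes to 96.8 kcal/mol. Against that height, the blind forecast of 93.0 kcal/mol for the barrier lies 3.8 kcal/mol under the calculated value.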